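Two bonds have to break in `COC(=O)[C:8]1=[C:7](C2CC2)[CH2:3][S:1](=O)(=O)[CH2:2]1>>COC(=O)[C:8]([C:7](C1CC1)=[CH2:3])=[CH2:2].O=[S:1]=O`: C3-S1 and C2-S1, the two links from sulfur to the ring carbons. No new pair of atoms is joined. The reactant `COC(=O)[C:8]1=[C:7](C2CC2)[CH2:3][S:1](=O)(=O)[CH2:2]1` is a five-membered ring of one sulfur atom and four carbons. S1 carries two oxygen atoms and keeps them as it leaves, as `O=S=O`. C8 bears the ester group and C7 the cyclopropyl group. As drawn, C7-C8 drops to a single bond, while C3-C7 rises to a double bond and C8-C2 rises to a double bond. The carbon chain that remains is the diene `C=C(C(=C)C1CC1)C(=O)OC`. As drawn, from left to right, this step is a cheletropic loss of sulfur dioxide from a 3-sulfolene to a diene.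

How high is the saddle point on the way from the ring to the two fragments? And does that height stay one number, or does it depend on the kind of energy quoted? Energies are given in electronic energy at ωB97M-V/def2-TZVP//B3LYP-D3(BJ)/def2-SVP in the gas phase, unless something else is named, and a barrier is counted from the reactant at its lowest located minimum. The calculation places the saddle point at a barrier of 37.7 kcal/mol in electronic energy above the reactant at its lowest located minimum at ωB97M-V/def2-TZVP//B3LYP-D3(BJ)/def2-SVP in the gas phase.

The opening correction is the zero-point energy, and with it the step has a barrier of 35.8 kcal/mol in electronic energy with zero-point energy above the reactant at its lowest located minimum at ωB97M-V/def2-TZVP//B3LYP-D3(BJ)/def2-SVP in the gas phase. For this same correction, going from electronic energy to electronic energy with zero-point energy at B3LYP-D3(BJ)/def2-SVP in the gas phase lowers the barrier, counted from the reactant at its lowest located minimum, by 1.9 kcal/mol. Thermal terms then lead to the enthalpy, where the saddle point stands at a barrier of 36.0 kcal/mol in enthalpy above the reactant at its lowest located minimum at ωB97M-V/def2-TZVP//B3LYP-D3(BJ)/def2-SVP in the gas phase. Counted as a shift, going from electronic energy to enthalpy at B3LYP-D3(BJ)/def2-SVP in the gas phase lowers the barrier, counted from the reactant at its lowest located minimum, by 1.7 kcal/mol.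

The free energy of activation is the difference in Gibbs free energy between the transition state and the reactant, each taken at a stated temperature and standard state. Harmonic vibrations give a barrier of 35.2 kcal/mol in free energy (harmonic, 1 atm) above the reactant at its lowest located minimum at ωB97M-V/def2-TZVP//B3LYP-D3(BJ)/def2-SVP in the gas phase. As a shift, going from electronic energy to free energy (harmonic, 1 atm) at B3LYP-D3(BJ)/def2-SVP in the gas phase lowers the barrier, counted from the reactant at its lowest located minimum, by 2.5 kcal/mol. The low modes can also be handled after Grimme, and the step then has a barrier of 35.4 kcal/mol in free energy (low modes after Grimme, 1 atm) above the reactant at its lowest located minimum at ωB97M-V/def2-TZVP//B3LYP-D3(BJ)/def2-SVP in the gas phase. For this treatment of the low modes, going from electronic energy to free energy (low modes after Grimme, 1 atm) at B3LYP-D3(BJ)/def2-SVP in the gas phase lowers the barrier, counted from the reactant at its lowest located minimum, by 2.3 kcal/mol.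

The standard state is the remaining choice. The molar state gives a barrier of 35.2 kcal/mol in free energy (harmonic, 1 M) above the reactant at its lowest located minimum at ωB97M-V/def2-TZVP//B3LYP-D3(BJ)/def2-SVP in the gas phase. With the low modes after Grimme, the same state gives a barrier of 35.4 kcal/mol in free energy (low modes after Grimme, 1 M) above the reactant at its lowest located minimum at ωB97M-V/def2-TZVP//B3LYP-D3(BJ)/def2-SVP in the gas phase.

Where does the step lead? The step has a reaction energy in electronic energy between the minima at the two ends of the path at ωB97M-V/def2-TZVP//B3LYP-D3(BJ)/def2-SVP in the gas phase that comes to 18.9 kcal/mol. The path shows a reaction energy in electronic energy between the minima at the two ends of the path at B3LYP-D3(BJ)/def2-SVP in the gas phase that comes to 7.0 kcal/mol.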